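`CC(C)[C@H]1[C@H]([N+](=O)[O-])[C@H:7]2[CH:1]=[N:3][C@@H:6]1[N:8]=[N:4]2`

Which bonds have to be made and which broken among C7, C1, N3, C6, N8 and N4? Read them off the drawing: `CC(C)[C@H]1[C@H]([N+](=O)[O-])[C@H:7]2[CH:1]=[N:3][C@@H:6]1[N:8]=[N:4]2>>CC(C)[C@H]1[C@H]([N+](=O)[O-])[CH:7]=[CH:1][N:3]=[CH:6]1.[N:4]#[N:8]`. The step drawn here, read from left to right, is a retro-Diels-Alder loss of dinitrogen from the bicyclic adduct of an azine and an alkene.

Start on the left, with `CC(C)[C@@H]1[C@@H:6]2[N:3]=[CH:1][C@@H:7]([N:4]=[N:8]2)[C@H]1[N+](=O)[O-]`. You have two bridgehead carbons, C7 and C6, each carrying one hydrogen. Three bridges of two atoms join them: C1 and N3, drawn with a double bond between them; N4 and N8, also joined by a double bond; and a pair of saturated ring carbons. What sits on that last bridge? The carbon attached to C7 bears a nitro group, and the carbon attached to C6 bears an isopropyl group. On the right you find two molecules. One is dinitrogen, `[N:4]#[N:8]`. The other, `CC(C)[C@@H]1[CH:6]=[N:3][CH:1]=[CH:7][C@H]1[N+](=O)[O-]`, is a six-membered ring with one ring nitrogen. Now the bonds. You will find no new bond between atoms that were apart on the left. C7-N4 breaks, and N8-C6 breaks in the same step. Which bonds change their order as drawn? C7-C1 rises to a double bond. C6-N3 rises to a double bond. N3-C1 drops to a single bond. N4-N8 rises to a triple bond.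

Electronic energies in the gas phase are used throughout; one set of geometries, optimised at B3LYP-D3(BJ)/def2-SVP, serves both levels; a reaction energy is the difference between the separate, relaxed molecules of the two sides. From B3LYP-D3(BJ)/def2-SVP to ωB97M-V/def2-TZVP this step's reaction energy goes from -32.2 kcal/mol to -34.7 kcal/mol: the reaction energy shifts by -2.5 kcal/mol. Over 538 counted steps of this class, the shift has a median of -3.1 kcal/mol, eight of ten from -3.6 kcal/mol to -2.4 kcal/mol; among those counted, this step lies inside that span. As to a further step of the class, the reaction energy at ωB97M-V/def2-TZVP is estimated as the one at B3LYP-D3(BJ)/def2-SVP less 3.1 kcal/mol, with a margin of 0.7 kcal/mol (how far that span reaches from its median); such a margin covers the move from one level to the other and says nothing of the error left at the second. Worked on this step, -32.2 kcal/mol less 3.1 kcal/mol makes -35.3 kcal/mol, against -34.7 kcal/mol at ωB97M-V/def2-TZVP, 0.6 kcal/mol away, inside the margin.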